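Study notes, one step. The forecaster had the drawn structures, the bonds that change, the level, the medium and the question; it had no number from the calculation, so no energy, no length and no bond order. Here is what it was looking at: `CC(=O)N[C:3](/[CH:9]=[CH:2]/COC[CH:1]=[CH2:5])=[CH2:6]>>CC(=O)N[C:3]1=[CH:9][C@H:2]2COC[C@H:1]2[CH2:5][CH2:6]1`.

The step drawn here, read from left to right, is an intramolecular Diels-Alder reaction.

Reading the drawing comes before anything else. C3 carries the acetamido group through its nitrogen. C3 has a double bond to the methylene end C6 and a single bond to C9. C9 has a double bond to C2, and the four carbons C6, C3, C9 and C2 make up the diene. From C2 a chain of methylene, oxygen and methylene runs to C1, which has a double bond to the terminal carbon C5. Two bonds form: C2-C1 and C6-C5. C9-C3 rises to a double bond, while C2-C9, C3-C6 and C1-C5 each drop to a single bond. The product has a six-membered carbocycle fused to a five-membered ring that holds the oxygen, and the acetamido group stays on a carbon of the remaining double bond.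

Now the forecast. The forecaster reasoned that the acetamido group would raise the highest occupied orbital of the diene. It expected that orbital to have its coefficient concentrated on C6, and that should favour some bonding to C5. The forecaster argued against this that the short tether would pull C2 and C1 together. It concluded that C2-C1 would be the shorter of the two forming bonds and that C6-C5 would be the longer one. The forecaster judged the alkene at C1 and C5 to have no activating group at all. It reasoned that this should weigh on the barrier, and that the lost conformational freedom of the tether should weigh on it as well. It pictured both forming bonds still extended at the saddle point and the new ring only partly formed. It concluded that the transition state would lie in the central region between reactant and product.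

Now the calculation. What follows is free energy (low modes after Grimme, 1 atm) at ωB97X-D/def2-TZVP on geometries from B3LYP-D3(BJ)/def2-SVP in the gas phase, with each barrier counted from the minimum at the reactant end of the path, wherever nothing else is named. The path runs in one stage. A check on the surroundings comes next: at B3LYP-D3(BJ)/def2-SVP, in electronic energy, the SMD (solvation model based on density) continuum model of acetonitrile in place of the gas phase moves the barrier, counted from the reactant at its lowest located minimum, by 0.0 kcal/mol: the two values count as about the same. For the height of the step, one set of structures, the saddle point and the minima on both sides as optimised at B3LYP-D3(BJ)/def2-SVP, gives a barrier in free energy (low modes after Grimme, 1 atm) above the minimum at the reactant end of the path in the gas phase of 19.8 kcal/mol at B3LYP-D3(BJ)/def2-SVP, 22.5 kcal/mol at M06-2X/6-31G(d), 24.9 kcal/mol at M06-2X/def2-TZVP, 18.8 kcal/mol at PBE0-D3(BJ)/def2-TZVP and 26.4 kcal/mol at ωB97X-D/def2-TZVP. The blind forecast of 27.5 kcal/mol for the barrier in free energy (low modes after Grimme, 1 atm) above the minimum at the reactant end of the path at ωB97X-D/def2-TZVP//B3LYP-D3(BJ)/def2-SVP in the gas phase came out 1.1 kcal/mol too high, which counts as a hit. The step as a whole carries a reaction energy of -37.4 kcal/mol in free energy (low modes after Grimme, 1 atm) between the minima at the two ends of the path at ωB97X-D/def2-TZVP//B3LYP-D3(BJ)/def2-SVP in the gas phase.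

Next comes the geometry of the saddle point, bond by bond. On the tether side, the optimised structure has C2-C1 at 2.32 Å at the transition state. The forecast of 2.22 Å for C2-C1 came out 0.10 Å too short, which counts as a hit. At the other end of the diene, the computed structure has C6-C5 at 2.20 Å. The forecast of 2.36 Å for C6-C5 came out 0.16 Å too long. Set side by side, C6-C5 at the transition state, 2.20 Å, is shorter than C2-C1, 2.32 Å. The forecast that C2-C1 would be the shorter forming bond does not hold. For scale, the computed path ends with C2-C1 at 1.54 Å at the product end of the path and C6-C5 at 1.53 Å.

How far has the bonding come at the saddle point? Charges are IAO charges and bond orders are Wiberg bond orders in the IAO basis, at B3LYP-D3(BJ)/def2-SVP. Atom by atom, the charges pair up as -0.34 e on C6 at the reactant end of the path beside -0.28 e on C6 at the transition state. On the alkene side the pair is -0.28 e on C5 at the reactant end of the path beside -0.26 e on C5 at the transition state. The two new contacts stand at C2-C1 with a bond order of 0.29 and C6-C5 with a bond order of 0.39. Of the bonds drawn double in the reactant, the saddle point has C2-C9 with a bond order of 1.53, C3-C6 with a bond order of 1.43 and C1-C5 with a bond order of 1.53. Alongside these stands C9-C3 with a bond order of 1.31. C2-C1 has covered 29% of the way to its product bond order, and C6-C5 has covered 39% of the way to its product bond order. The two forming bonds have made 34% of their change in bond order on average. On where the saddle point sits along the path, the blind forecast that the transition state would be central does not hold: the transition state is early.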